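`CC(N)C[C:7](=O)[O:4][C-:1]=[NH2+:8]`

Three atoms make up the ring in which the bonds change at the saddle point: C1, O4 and C7. The starting material is `CC(N)C[C:7](=O)[O:4][C-:1]=[NH2+:8]`. In it the acyl carbon C7 hangs on O4, and O4 in turn holds C1, a carbon drawn with a negative charge next to the positively charged N8. The product is `CC(N)C[C:7](=O)[C:1](=[O:4])[NH2:8]`. Reading one drawing against the other, the acyl group moves from oxygen to the neighbouring carbon. C1-C7 forms. C7-O4 breaks. C1-O4 rises to a double bond, and C1-N8 drops to a single bond. What comes out is a ketone carbon joined directly to a primary amide carbon. The side chain with its amino group and methyl group is drawn the same on both sides of the arrow.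

For anyone planning around such a shift, the practical questions are these. How high is the barrier? How much does that number move when the same structures are given to another level of theory? The saddle point and the minima on both sides of it were optimised at B3LYP-D3(BJ)/def2-SVP, and each other level is a single point on those structures. One convention comes ahead of any energy: unless something else is named, an energy here is an electronic energy at B3LYP-D3(BJ)/def2-SVP in the gas phase, and a barrier is counted from the minimum at the reactant end of the path.

The shifts come ahead of the barriers. Starting with the closest relative of the geometry's own level, going from B3LYP-D3(BJ)/def2-SVP to B3LYP/def2-SVP//B3LYP-D3(BJ)/def2-SVP, in electronic energy in the gas phase, moves the barrier, counted from the minimum at the reactant end of the path, by 0.6 kcal/mol, which counts as about the same. Then the step to the other named level: going from B3LYP-D3(BJ)/def2-SVP to ωB97M-V/def2-TZVP//B3LYP-D3(BJ)/def2-SVP, in electronic energy in the gas phase, raises the barrier, counted from the minimum at the reactant end of the path, by 1.7 kcal/mol.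

Now the heights themselves, in the same order of levels. In the calculation, the barrier in electronic energy above the minimum at the reactant end of the path in the gas phase, always with the saddle point and the minima on both sides as optimised at B3LYP-D3(BJ)/def2-SVP, comes to 19.2 kcal/mol at B3LYP-D3(BJ)/def2-SVP, 18.6 kcal/mol at B3LYP/def2-SVP and 20.9 kcal/mol at ωB97M-V/def2-TZVP.

What does the acyl shift give back once the saddle point is passed? At the geometry's own level the answer is a reaction energy in electronic energy between the minima at the two ends of the path at B3LYP-D3(BJ)/def2-SVP in the gas phase that comes to -39.9 kcal/mol. The first single point yields a reaction energy in electronic energy between the minima at the two ends of the path at B3LYP/def2-SVP//B3LYP-D3(BJ)/def2-SVP in the gas phase that comes to -39.6 kcal/mol. The second single point has a reaction energy in electronic energy between the minima at the two ends of the path at ωB97M-V/def2-TZVP//B3LYP-D3(BJ)/def2-SVP in the gas phase that comes to -36.0 kcal/mol.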